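A ring nitrogen and a furan-bearing double bond stand next to the reacting atoms in `CN1[CH2:8][CH:7]=[C:9](c2ccco2)[CH2:1]1>>Cn1[cH:8][cH:7][c:9](-c2ccco2)[cH:1]1.[H][H]`. As drawn, from left to right, this step is a loss of dihydrogen from a five-membered ring (a 1,4-elimination across the ring). The left side holds one molecule, `CN1[CH2:8][CH:7]=[C:9](c2ccco2)[CH2:1]1`, a ring of one nitrogen and four carbons with a methyl group on the nitrogen. C8 and C1 are the two methylene carbons of that ring, each bonded to the nitrogen. H8 sits on C8 and H1 on C1, and each of these carbons carries one further hydrogen. The other ring neighbour of C8 is C7, a carbon bearing one hydrogen; the other ring neighbour of C1 is C9, and C7-C9 is the double bond of the ring. C9 carries the furan ring, joined through the furan carbon next to the oxygen. The right side holds two molecules: `Cn1[cH:8][cH:7][c:9](-c2ccco2)[cH:1]1`, a pyrrole with the methyl group on its nitrogen and the furan ring on C9, and dihydrogen, `[H][H]`. Gone on that side are H8-C8 and C1-H1; the new bond is H8-H1, between the two hydrogens from the carbons flanking the nitrogen. In the product ring, drawn with alternating bonds, C8-C7 and C9-C1 gain double-bond character and C7-C9 drops to a single bond. The energies are electronic, in the gas phase; each reaction energy is taken between the separate, relaxed molecules of the two sides; only the level of the energy changes: the geometries are those of B3LYP-D3(BJ)/def2-SVP. From B3LYP/def2-SVP to B3LYP-D3(BJ)/def2-SVP this step's reaction energy goes from 3.6 kcal/mol to 5.4 kcal/mol: a shift of +1.8 kcal/mol. Over 210 counted steps of this class, the median shift is +1.7 kcal/mol and eight of ten fall between +1.4 kcal/mol and +2.1 kcal/mol; this step is among those counted and lies inside that span. On a further step of the class, the class's rule gives its reaction energy at B3LYP-D3(BJ)/def2-SVP as the one at B3LYP/def2-SVP plus 1.7 kcal/mol, with a margin of 0.4 kcal/mol (how far the span above reaches from its median); the margin tells how well the one level can stand in for the other in this class, not how accurate either is. On this step: 3.6 kcal/mol plus 1.7 kcal/mol gives 5.3 kcal/mol; the calculation at B3LYP-D3(BJ)/def2-SVP has 5.4 kcal/mol, a gap of 0.1 kcal/mol, inside the margin.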